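The bonds that change are read straight off the step: `[Au+:3]<-1(<-[C:7]2N(C=CN2c2c(C)cc(C)cc2C)c2c(C)cc(C)cc2C)<-[C:1](C)#[C:6]1c1cc(-c2ccncc2)cc(NC(=[O:2])c2ccccc2)c1[NH2:4]>>[Au:3]([C:6]1=[C:1]([NH2+:4]c2c(cc(cc12)-c1ccncc1)NC(=[O:2])c1ccccc1)C)<-[C:7]1N(c2c(C)cc(cc2C)C)C=CN1c1c(cc(C)cc1C)C`. As the drawing has it, C1-N4 forms while Au3-C1 breaks. The step is the attack of an ortho heteroatom on an aryl alkyne bound to gold. At the start, Au3 holds C1 and C6 of the alkyne side-on and carries the carbene carbon C7. The ligands of Au3 at the start include a dimesityl imidazolylidene carbene. C1 bears a methyl group, and C6 bears a benzene ring. That ring carries the amine N4 on the carbon beside the alkyne, a benzamide nitrogen on the next carbon along, and a pyridyl group opposite N4. After the step, C1, C6, N4 and two carbons of the benzene ring form a new fused ring, with Au3 on C6 and two hydrogens on N4. A neural network potential named OrbMol v2 gave energies and geometries. The whole is a singly charged cation, treated without a counterion.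

The forecaster had the structures, the type of step, the method and a remark on the start, and no number. The forecaster reasoned that the carbene, a strong donor, kept the gold firmly held and left the cationic fragment able to pull electron density from the triple bond and slip toward C6, which made C1, the methyl-bearing carbon, electrophilic. It judged N4 a moderate nucleophile, its lone pair partly shared with the ring and slightly weakened by the ortho benzamide, while O2 could accept a hydrogen bond from the developing ammonium. The remote pyridyl group it treated as a minor, mildly withdrawing influence. The forecaster judged that bending the alkyne and tilting N4 in from an awkward angle made for a moderate barrier, not a nearly free step. It then weighed the new gold to carbon sigma bond, the new carbon to nitrogen bond and the retained benzene ring against an acidic, unrelieved ammonium in the gas phase and the lost lone pair conjugation, and settled on a moderately downhill step. From that balance it reasoned that the saddle was roughly central and slightly early.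

The answer now turns to the calculation. OrbMol v2 aims to copy ωB97M-V/def2-TZVPD; a small network trained at this level on like steps corrected its electronic energies. Zero-point energy is left out of the electronic energies. Numbers mean gas-phase electronic energy, measured from the first minimum. The path passes through a saddle point 16.2 kcal/mol above the start. The barrier rests on a single starting conformer. The guess for the barrier, 12.0 kcal/mol, lay 4.2 kcal/mol too low. The second minimum sits 9.9 kcal/mol below the first. For the end minus the start the forecast was -8.0 kcal/mol, 1.9 kcal/mol too high. Seen from the end, this step carries a barrier of 26.1 kcal/mol for the way back.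

The forming bond comes first. At the saddle point C1-N4 is 2.35 Å, after the step 1.50 Å. On C1-N4 at the saddle point the forecaster said 2.00 Å, which is 0.35 Å too short. The breaking bond comes next. Au3-C1 runs from 2.25 Å before the step to 2.63 Å at the transition state and to 3.05 Å after the step. The guess of 2.50 Å for Au3-C1 in the transition state came out 0.13 Å too short. The remaining atoms complete the picture. Before the step Au3-C6 is 2.25 Å, at the transition state 2.08 Å, after the step 2.04 Å. C6-C1 is 1.23 Å before the step, 1.25 Å at the saddle and 1.34 Å after the step. The angle Au3-C6-C1 reads 101° in the transition structure, against 74° before the step and 128° after the step. The angle C7-Au3-C6 is 176° at the transition state and 178° after the step. At the saddle point Au3-C7 measures 2.03 Å; it is 2.02 Å before the step and 2.04 Å after the step. Last comes the contact between the hydrogen on N4 and the amide oxygen. H4···O2 is 1.9 Å before the step, 1.9 Å at the saddle point and 1.8 Å after the step. The other steps of the cycle were not calculated.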